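Two bonds have to be made in `[CH:7]#[N+:8][S-:9].CO[C:5]1=[CH:1]CCCC1=O>>CO[C@@:5]12C(=O)CCC[C@@H:1]1[CH:7]=[N:8][S:9]2`: C7-C1 forms at one end of the three-atom partner, and S9-C5 forms at the other. No bond has to break. Two others change order: C7-N8 drops to a double bond, and C1-C5 drops to a single bond.

What does each partner bring? The first, `[CH:7]#[N+:8][S-:9]`, is a chain of three heavy atoms. C7 carries one hydrogen and a triple bond to N8, N8 bears a formal positive charge, and S9 at the other end bears a formal negative charge. The second, `CO[C:5]1=[CH:1]CCCC1=O`, is a six-membered ring with a ketone. Its double bond joins C5 and C1. C5 carries the methoxy group and is also bonded to the ketone carbon, while C1 carries one hydrogen and is bonded to a methylene group, the first of the three in the ring.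

Which end of the chain goes to which ring carbon? The drawn product settles this: C7 is joined to C1, the carbon with the hydrogen, and S9 is joined to C5, the carbon with the methoxy group.

What ring does that give? Counting C5, C1, C7, N8 and S9 gives a five-membered ring, and it shares C5 and C1 with the six-membered ring. As drawn, C7 keeps its hydrogen and N8 stays bonded to S9. The formal charges of the chain are gone from the drawn product.

What becomes of the two ring carbons? C5 now has four neighbours: the methoxy oxygen, S9, the ketone carbon and C1. C1 has C7, C5, the methylene carbon and its hydrogen. Both are drawn as stereocentres in the product, and neither is one in the reactant.

No structure was relaxed in a solvent: each number there rests on single points at the gas-phase geometries and is set against the gas phase; energies are electronic, at B3LYP-D3(BJ)/def2-SVP, the barrier counted from the complex of the two partners; 0.5 kcal/mol or less counts as about the same.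

The calculation finds a barrier of 6.9 kcal/mol in the gas phase for this addition.

The conductor-like model raises the barrier by 1.4 kcal/mol in acetonitrile and raises it by 0.8 kcal/mol in toluene.

SMD raises the barrier by 1.7 kcal/mol in acetonitrile and raises it by 1.2 kcal/mol in toluene.

For each solvent the two continuum models, the conductor-like one and SMD, give barriers within 0.5 kcal/mol of each other.

Charges are IAO charges.

The labelled atoms are C7, N8 and S9 of the three-atom chain and C5 and C1 of the ring double bond as drawn; at them C7-C1 forms, S9-C5 forms, C7-N8 drops to a double bond and C1-C5 drops to a single bond.

Signs aside, the labelled atoms bear about as much charge at the transition state as at the reactant end of the path.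

Take 100 steps computed alike whose labelled atoms bear about as much charge, signs aside, at the transition state: acetonitrile in the conductor-like model lowers the barrier in 46 of them, leaves it about the same in 36 and raises it in 18; this step is among the 18 with the higher barrier; in SMD acetonitrile raises this step's barrier.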